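I read the groups off the drawing: `C[C:8](=[CH2:4])[C:2](F)=[CH2:7].c1cc(C[CH:6]=[O:9])co1>>C[C:8]1=[C:2](F)[CH2:7][C@H:6](Cc2ccoc2)[O:9][CH2:4]1`. On the left partner, C8 carries a methyl group and is double-bonded to the methylene end C4. C2 carries a fluorine and is double-bonded to the methylene end C7. A single bond joins C8 and C2. On the right partner, C6 is the aldehyde carbon. It is double-bonded to O9 and carries a furylmethyl group.

Now the bonds. C7-C6 forms. C4-O9 forms. The product therefore holds a ring of six atoms, with O9 in it. C6-O9 drops to a single bond. C8-C4 drops to a single bond, and so does C7-C2. C2-C8 rises to a double bond.

As drawn, from left to right, this step is a hetero-Diels-Alder reaction of a diene with a heterodienophile.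

How hard should this be? The forecaster reasoned that a plain aliphatic aldehyde with no activation would be a reluctant partner. It reasoned that the methyl group and the fluorine would leave the diene only slightly polarized. The forecaster argued that the carbonyl pi bond would be stiffer than that of an alkene, so the climb should be steeper than for an all-carbon pairing.

And how far down should the step go? The forecaster reasoned that three pi bonds would give way to two new single bonds and a new internal double bond. It argued that spending the strong carbon-oxygen pi bond would make the step less exothermic than an all-carbon pairing. It judged that the new tetrasubstituted fluoroalkene would add some stabilization. It concluded that the step would run downhill.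

I need a number now. What follows is electronic energy at ωB97M-V/def2-TZVP on geometries from B3LYP-D3(BJ)/def2-SVP in the gas phase, with each barrier counted from the separated molecules, wherever nothing else is named.

The calculation gives a barrier of 24.3 kcal/mol in electronic energy above the separated molecules at ωB97M-V/def2-TZVP//B3LYP-D3(BJ)/def2-SVP in the gas phase.

The blind forecast of 27.0 kcal/mol for the barrier in electronic energy above the separated molecules at ωB97M-V/def2-TZVP//B3LYP-D3(BJ)/def2-SVP in the gas phase was 2.7 kcal/mol too high.

I keep the structures fixed and change the method. Level after level on the same structures (the saddle point and the minima on both sides, from B3LYP-D3(BJ)/def2-SVP), the barrier in electronic energy above the separated molecules in the gas phase reads 18.7 kcal/mol at B3LYP-D3(BJ)/def2-SVP, 25.1 kcal/mol at M06-2X/def2-TZVP, 19.3 kcal/mol at PBE0-D3(BJ)/def2-TZVP, 23.2 kcal/mol at ωB97X-D/6-311+G(d,p) and 24.3 kcal/mol at ωB97M-V/def2-TZVP.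

I take the shifts one at a time. With B3LYP-D3(BJ)/def2-SVP as the reference, M06-2X/def2-TZVP//B3LYP-D3(BJ)/def2-SVP gives a barrier, counted from the separated molecules, that is 6.4 kcal/mol higher, in electronic energy in the gas phase. Next, with B3LYP-D3(BJ)/def2-SVP as the reference, ωB97X-D/6-311+G(d,p)//B3LYP-D3(BJ)/def2-SVP gives a barrier, counted from the separated molecules, that is 4.5 kcal/mol higher, in electronic energy in the gas phase. Then, with B3LYP-D3(BJ)/def2-SVP as the reference, PBE0-D3(BJ)/def2-TZVP//B3LYP-D3(BJ)/def2-SVP moves the barrier, counted from the separated molecules, by no more than 0.6 kcal/mol, in electronic energy in the gas phase: the two values count as about the same.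

Where does the step lead?

The path ends with a -24.3 kcal/mol reaction energy in electronic energy between the minima at the two ends of the path at ωB97M-V/def2-TZVP//B3LYP-D3(BJ)/def2-SVP in the gas phase.

I also note a -22.1 kcal/mol reaction energy in electronic energy between the minima at the two ends of the path at B3LYP-D3(BJ)/def2-SVP in the gas phase.

I record a -28.5 kcal/mol reaction energy in electronic energy between the separate, relaxed molecules of the two sides at ωB97M-V/def2-TZVP//B3LYP-D3(BJ)/def2-SVP in the gas phase.

The blind forecast of -19.0 kcal/mol for the reaction energy in electronic energy between the separate, relaxed molecules of the two sides at ωB97M-V/def2-TZVP//B3LYP-D3(BJ)/def2-SVP in the gas phase was 9.5 kcal/mol too high.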